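A: On seeing `CC(C)(C)O/[CH:6]=[CH:4]/[CH2:7][O:3][CH:8]=[CH2:5]`, the forecaster thought of a sigmatropic shift through a ring of six reacting atoms. As drawn, C5-C6 forms and O3-C7 breaks. C8-O3 rises to a double bond and C5-C8 drops to a single bond. C7-C4 rises to a double bond and C4-C6 drops to a single bond. The product is `CC(C)(C)O[C@H:6]([CH2:5][CH:8]=[O:3])[CH:4]=[CH2:7]`.

B: And the shape that was asked about?

A: The boat. The tert-butoxy group stands on C6, the carbon that takes the new bond. The forecaster reasoned that the oxygen-bearing side of the ring would carry negative character, and that the allyl side would carry positive character. It reasoned that an alkoxy group on C6 would stabilise that positive character.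

B: What did it make of that for the geometry?

A: The forecaster expected the breaking bond to stretch further than in an unsubstituted ether, and it expected the forming bond to stay longer as well. For the energy, the forecaster reasoned that the alkoxy group would take something off the chair barrier of the parent compound. It thought that the boat would then cost extra through eclipsing. For the position, the forecaster argued that the breaking bond should be stretched while the new bond should still be unformed. It pictured the double bonds as midway in their shift, so it guessed a central transition state.

B: Then the geometry. Where do the two ends of the ring stand at the saddle point?

A: The optimised structure has C5-C6 at 2.51 Å at the transition state. The forecast of 2.35 Å for C5-C6 was 0.16 Å too short.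

B: For scale, where does that bond end up?

A: The path finishes with C5-C6 at 1.54 Å at the product end of the path.

B: And the carbon-oxygen bond?

A: It starts with O3-C7 at 1.43 Å at the reactant end of the path, and the saddle point shows O3-C7 at 2.12 Å at the transition state. On this distance, the forecast of 2.05 Å for O3-C7 was 0.07 Å too short, which counts as a hit.

B: Is it a true saddle point?

A: The frequency analysis finds a single imaginary frequency of 334i cm-1. Within that mode, of the stretching of the two forming and breaking bonds in the imaginary mode, O3-C7 makes up 57%.

B: How high is the climb? State the convention before any energy.

A: Here it is: unless something else is named, an energy here is an electronic energy at ωB97M-V/def2-TZVP on geometries from B3LYP-D3(BJ)/def2-SVP in the gas phase, and a barrier is counted from the minimum at the reactant end of the path. Several functionals were tried on the same structures. Among them are a 28.3 kcal/mol barrier in electronic energy above the minimum at the reactant end of the path at B3LYP-D3(BJ)/def2-SVP in the gas phase and a 35.4 kcal/mol barrier in electronic energy above the minimum at the reactant end of the path at M06-2X/6-311+G(d,p)//B3LYP-D3(BJ)/def2-SVP in the gas phase. The reference method yields a 34.6 kcal/mol barrier in electronic energy above the minimum at the reactant end of the path at ωB97M-V/def2-TZVP//B3LYP-D3(BJ)/def2-SVP in the gas phase. The blind forecast of 32.0 kcal/mol for the barrier in electronic energy above the minimum at the reactant end of the path at ωB97M-V/def2-TZVP//B3LYP-D3(BJ)/def2-SVP in the gas phase was 2.6 kcal/mol too low.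

B: And the other side of the hill?

A: The calculation gives a reaction energy of -13.1 kcal/mol in electronic energy between the minima at the two ends of the path at ωB97M-V/def2-TZVP//B3LYP-D3(BJ)/def2-SVP in the gas phase.

B: Now how far has each bond come? Define the measure.

A: For what comes next, bond orders are Wiberg bond orders in the IAO basis and charges are IAO charges, at B3LYP-D3(BJ)/def2-SVP. The two bonds across the ring have a C5-C6 bond order of 0.26 at the transition state and an O3-C7 bond order of 0.28. In terms of progress, C5-C6 has made 27% of its change in bond order, whereas O3-C7 has made 70% of its change in bond order.

B: And the four bonds that shift their order?

A: The vinyl ether side shows a C8-O3 bond order of 1.47 and a C5-C8 bond order of 1.49. The allyl side shows a C7-C4 bond order of 1.53 and a C4-C6 bond order of 1.37.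

B: What does the sequence look like along the whole path?

A: The path runs in one stage, and along the path C5-C6 lags behind O3-C7.

B: And the mean of the two?

A: The two forming and breaking bonds have made 48% of their change in bond order on average at the transition state.

B: Where on the path does that place the saddle point?

A: The blind forecast that the transition state would be central holds: this is a central transition state.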